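`O=[N+]([O-])c1cccc([C@H:1]2[CH:3]=[CH:8][CH2:2][S@@:9](=O)[O:6]2)c1>>O=[N+]([O-])c1cccc(/[CH:1]=[CH:3]/[CH:8]=[CH2:2])c1.O=[S:9]=[O:6]`

`CC(C)C[C@@H:1]1[CH:3]=[CH:8][CH2:2][S@:9](=O)[O:6]1>>CC(C)C/[CH:1]=[CH:3]/[CH:8]=[CH2:2].O=[S:9]=[O:6]`

The two reactions shown share their class: either one, taken from left to right as drawn, is a retro-hetero-Diels-Alder loss of sulfur dioxide from a sultine to a diene.

The single change between the two structures is the group on C1: a 3-nitrophenyl ring in the 3-nitrophenyl member, an isobutyl chain in the isobutyl member. On the left-hand side of each reaction stands one molecule, a six-membered ring of C1, C3, C8, C2, S9 and O6, with a second oxygen attached to S9 outside the ring. On the right-hand side stand two molecules: an open chain of four carbons, running C1, C3, C8, C2, and sulfur dioxide, which holds S9, O6 and that second oxygen. Two bonds of the ring are gone on the right-hand side: C2-S9 breaks and C1-O6 breaks. In the carbon chain, C3-C1 rises to a double bond, C2-C8 rises to a double bond, and C8-C3 drops to a single bond. In sulfur dioxide, O6-S9 rises to a double bond. The varied group stands directly on C1 on each side, and C1 is an atom whose bonds change. On the left-hand side, C1 carries the group beside O6 and C3; on the right-hand side, C1 is the end of the diene that carries the group, and C2 is the methylene end. In the 3-nitrophenyl member, the nitro group stands on the ring meta to C1; in the isobutyl member, the branch point lies one carbon away from C1.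

The same structures, optimised at B3LYP-D3(BJ)/def2-SVP, are used for both kinds of energy, and the harmonic frequencies come from that level; right-hand side less left-hand side, taken between the separate, relaxed molecules of the two sides: that is either member's reaction energy; which member has the lower, that is the more negative, reaction energy is said only for differences above 1.0 kcal/mol; the four reaction energies are computed at B3LYP-D3(BJ)/def2-SVP for the gas phase; the conditions behind a free energy are an ideal gas at 1 atm for each molecule, and 298.15 K; both reactions split one molecule into two; the entropy gained with the new free motion enters only the free energy, with a minus sign.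

In electronic energy, 10.4 kcal/mol is computed as the reaction energy of the 3-nitrophenyl member, 12.5 kcal/mol as that of the isobutyl member; the two differ by 2.1 kcal/mol, with the 3-nitrophenyl member the lower.

The 3-nitrophenyl member has a reaction energy of -6.2 kcal/mol in free energy, the isobutyl member one of -4.7 kcal/mol; the 3-nitrophenyl member's reaction energy is the lower of the two, by 1.5 kcal/mol.

Run the isobutyl member's reaction forwards and the 3-nitrophenyl member's backwards, on paper: the energy of that exchange is the isobutyl member's reaction energy less the 3-nitrophenyl member's.

The 3-nitrophenyl member's reaction energy shifts by -16.6 kcal/mol between electronic energy and free energy; the isobutyl member's shifts by -17.2 kcal/mol; the difference between the two changes by 0.6 kcal/mol, from +2.1 kcal/mol to +1.5 kcal/mol.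

For 240 pairs from 221 reactions of the class, a pair's difference changes by a median of 0.4 kcal/mol, against 16.3 kcal/mol for a reaction energy alone, both as sizes; in eight pairs out of ten the change is 0.7 kcal/mol or less; of 132 pairs with a lower member in electronic energy, that member is still the lower in free energy in 121, the other one in none, and the call is too close in 11; this pair is part of that count.

On a further pair from this class, the difference in electronic energy is kept as the estimate in free energy, with 0.7 kcal/mol either way covering eight cases out of ten; of the 132 ranked pairs the ranking survives in 121; for a single reaction energy the median shift is 16.3 kcal/mol, two times the difference's 0.4 kcal/mol or more; the accuracy of the harmonic treatment is not what these counts test.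

For this pair the rule is off by 0.6 kcal/mol, a miss within the 0.7 kcal/mol that covers eight pairs in ten; the 3-nitrophenyl member stays the lower member, in electronic energy and in free energy.

How often such an estimate holds was counted on some computed cases of the class; for further cases it may hold less often.

Oxidised sulfur needs a larger basis than def2-SVP. The electronic reaction energies are better taken from ωB97M-V/def2-TZVP, which on the same geometries gives +5.5 kcal/mol for the 3-nitrophenyl member and +6.8 kcal/mol for the isobutyl member.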